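`CC(=O)/[CH:8]=[N+:7](/C)[O-:9].CS(=O)(=O)/[CH:3]=[CH:2]/C`

Five atoms, C8, N7, O9, C3 and C2, make up the ring in which the bonds change in `CC(=O)/[CH:8]=[N+:7](/C)[O-:9].CS(=O)(=O)/[CH:3]=[CH:2]/C>>CC(=O)[C@H:8]1[N:7](C)[O:9][C@@H:3](S(C)(=O)=O)[C@@H:2]1C`. As drawn, from left to right, this step is a 1,3-dipolar cycloaddition of a nitrone to an alkene. The new bond C8-C2 joins the carbon of the nitrone to one alkene carbon, and the new bond O9-C3 joins the nitrone oxygen to the other, the one that bears the methylsulfonyl group. C8-N7 drops to a single bond and C2-C3 drops to a single bond. The saddle point in question is exo, with the acetyl carbonyl group s-trans to the reacting C8-N7 double bond.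

How high is the barrier of this step, and what number stands for it once the kind of energy, the level and the medium are chosen? Unless something else is named, an energy here is an electronic energy at ωB97M-V/def2-TZVP on geometries from B3LYP-D3(BJ)/def2-SVP in the gas phase and a barrier is counted from the separated molecules. On that footing the calculation gives a barrier that comes to 12.5 kcal/mol in electronic energy above the separated molecules at ωB97M-V/def2-TZVP//B3LYP-D3(BJ)/def2-SVP in the gas phase.

What happens to that number as the kind of energy changes? The zero-point correction brings a barrier that comes to 14.1 kcal/mol in electronic energy with zero-point energy above the separated molecules at ωB97M-V/def2-TZVP//B3LYP-D3(BJ)/def2-SVP in the gas phase. At B3LYP-D3(BJ)/def2-SVP in the gas phase, electronic energy with zero-point energy in place of electronic energy raises the barrier, counted from the separated molecules, by 1.6 kcal/mol. Enthalpy brings a barrier that comes to 13.3 kcal/mol in enthalpy above the separated molecules at ωB97M-V/def2-TZVP//B3LYP-D3(BJ)/def2-SVP in the gas phase. At B3LYP-D3(BJ)/def2-SVP in the gas phase, enthalpy in place of electronic energy moves the barrier, counted from the separated molecules, by 0.8 kcal/mol: the two values count as about the same.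

What does free energy make of it? The harmonic treatment yields a barrier that comes to 28.2 kcal/mol in free energy (harmonic, 1 atm) above the separated molecules at ωB97M-V/def2-TZVP//B3LYP-D3(BJ)/def2-SVP in the gas phase. The other treatment of the low modes yields a barrier that comes to 28.7 kcal/mol in free energy (low modes after Grimme, 1 atm) above the separated molecules at ωB97M-V/def2-TZVP//B3LYP-D3(BJ)/def2-SVP in the gas phase. The standard state of a free energy of dissolved molecules is the concentration or pressure at which each species is taken to be present when the energy is quoted. A change of standard state gives a barrier that comes to 26.3 kcal/mol in free energy (harmonic, 1 M) above the separated molecules at ωB97M-V/def2-TZVP//B3LYP-D3(BJ)/def2-SVP in the gas phase. With the low modes treated as in the previous case, the same change gives a barrier that comes to 26.8 kcal/mol in free energy (low modes after Grimme, 1 M) above the separated molecules at ωB97M-V/def2-TZVP//B3LYP-D3(BJ)/def2-SVP in the gas phase.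

What do other levels give on the same geometries? On the geometries optimised at B3LYP-D3(BJ)/def2-SVP, the saddle point's and those of the minima on both sides, the barrier in electronic energy above the separated molecules in the gas phase comes to 5.4 kcal/mol at B3LYP-D3(BJ)/def2-SVP, 6.9 kcal/mol at B3LYP-D3(BJ)/6-31G(d), 9.8 kcal/mol at M06-2X/6-311+G(d,p), 11.5 kcal/mol at ωB97X-D/6-311+G(d,p) and 12.5 kcal/mol at ωB97M-V/def2-TZVP. Each of them can also be set against the geometry's own level. In that comparison, from B3LYP-D3(BJ)/def2-SVP to B3LYP-D3(BJ)/6-31G(d)//B3LYP-D3(BJ)/def2-SVP the barrier, counted from the separated molecules, rises by 1.5 kcal/mol; both barriers are in electronic energy in the gas phase. Next, from B3LYP-D3(BJ)/def2-SVP to M06-2X/6-311+G(d,p)//B3LYP-D3(BJ)/def2-SVP the barrier, counted from the separated molecules, rises by 4.4 kcal/mol; both barriers are in electronic energy in the gas phase. And for the last of the three, from B3LYP-D3(BJ)/def2-SVP to ωB97X-D/6-311+G(d,p)//B3LYP-D3(BJ)/def2-SVP the barrier, counted from the separated molecules, rises by 6.1 kcal/mol; both barriers are in electronic energy in the gas phase.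

What does a continuum medium do to the barrier? At B3LYP-D3(BJ)/def2-SVP, in electronic energy, a conductor-like polarizable continuum model of toluene in place of the gas phase raises the barrier, counted from the separated molecules, by 2.1 kcal/mol. With the other model of that solvent, at B3LYP-D3(BJ)/def2-SVP, in electronic energy, the SMD (solvation model based on density) continuum model of toluene in place of the gas phase raises the barrier, counted from the separated molecules, by 2.7 kcal/mol. Turning to the second solvent, at B3LYP-D3(BJ)/def2-SVP, in electronic energy, a conductor-like polarizable continuum model of acetonitrile in place of the gas phase raises the barrier, counted from the separated molecules, by 3.7 kcal/mol. For its other model, at B3LYP-D3(BJ)/def2-SVP, in electronic energy, the SMD (solvation model based on density) continuum model of acetonitrile in place of the gas phase raises the barrier, counted from the separated molecules, by 3.2 kcal/mol.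

Where does the step lead? The step has a reaction energy that comes to -25.5 kcal/mol in electronic energy between the minima at the two ends of the path at ωB97M-V/def2-TZVP//B3LYP-D3(BJ)/def2-SVP in the gas phase. The calculation also gives a reaction energy that comes to -17.9 kcal/mol in electronic energy between the minima at the two ends of the path at B3LYP-D3(BJ)/def2-SVP in the gas phase.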